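Let us begin with what the two paths share. You have the same two molecules on the table in both, `[CH:4]#[N+:7][S-:5]` and `C[C:3](C)=[CH:6]c1cccc(Cl)c1`. The small one is a chain of three atoms: C4 carries one hydrogen and a triple bond to N7, and N7 is bonded to S5. As drawn, N7 carries a formal positive charge and S5 a formal negative one. The other molecule has the double bond C3-C6; C3 bears two methyl groups, and C6 bears one hydrogen and the chlorophenyl ring.

What happens on both paths? C4 and S5, the two ends of the chain, each bond to one end of the double bond, and N7 stays between them. Each product is a five-membered ring. C3-C6 drops to a single bond in either case. C4-N7, triple as drawn in the reactant, stands as a double bond in either product.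

So where is the fork? It lies in the pairing. The chain has two ends and the double bond has two ends, so there are two ways to join them. On the methyl-bearing carbon at carbon path, C4-C3 forms and S5-C6 forms, and the product is `C[C:3]1(C)[CH:4]=[N:7][S:5][C@H:6]1c1cccc(Cl)c1`. On the methyl-bearing carbon at sulfur path, C4-C6 forms and S5-C3 forms, and the product is `C[C:3]1(C)[S:5][N:7]=[CH:4][C@H:6]1c1cccc(Cl)c1`. Read the two rings atom by atom: in the one, sulfur is bonded to the ring-bearing carbon C6, and in the other, sulfur is bonded to C3 with its two methyl groups.

Two things are open, then. Which pairing has the lower barrier, and by how much? And how do the two transition states differ?

Take the methyl-bearing carbon at carbon path. The optimised saddle point has lengths of 2.19 Å for C4-C3 and 2.95 Å for S5-C6 at the transition state of the methyl-bearing carbon at carbon path. How far have these two bonds come? The bond orders are of Wiberg's kind, in the IAO basis, at B3LYP-D3(BJ)/def2-SVP. The two forming bonds have made 26% of their change in bond order on average at the transition state of the methyl-bearing carbon at carbon path.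

Now turn to the other pairing. Here the saddle point shows lengths of 2.21 Å for C4-C6 and 2.86 Å for S5-C3 at the transition state of the methyl-bearing carbon at sulfur path, and the two forming bonds have made 27% of their change in bond order on average.

With both saddle points in hand, you can ask how high each one stands. Energies are given in electronic energy at ωB97M-V/def2-TZVP//B3LYP-D3(BJ)/def2-SVP in the gas phase, unless something else is named, and a barrier is counted from the separated molecules. Going from the methyl-bearing carbon at carbon path to the methyl-bearing carbon at sulfur path lowers the barrier in electronic energy above the separated molecules at ωB97M-V/def2-TZVP//B3LYP-D3(BJ)/def2-SVP in the gas phase by 1.8 kcal/mol, from 11.9 kcal/mol to 10.1 kcal/mol.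

What is the verdict on the fork? The methyl-bearing carbon at sulfur path is favoured over the methyl-bearing carbon at carbon path, of the paths computed.

Now set the two saddle points side by side. How evenly do the two new bonds share the change at each one? The synchronicity at the transition state of the methyl-bearing carbon at carbon path, 0.82, is smaller than that at the transition state of the methyl-bearing carbon at sulfur path, 0.89.

Where on the path does each saddle point lie? The transition state is early in both paths.

And what of the two products, the rings with their atoms in swapped order? The reaction energy in electronic energy between the separate, relaxed molecules of the two sides at ωB97M-V/def2-TZVP//B3LYP-D3(BJ)/def2-SVP in the gas phase on the methyl-bearing carbon at carbon path, -51.2 kcal/mol, and that on the methyl-bearing carbon at sulfur path, -51.6 kcal/mol, are about the same.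

Last, how do the two barriers look at the level used for the geometries? The barrier in electronic energy above the separated molecules at B3LYP-D3(BJ)/def2-SVP in the gas phase on the methyl-bearing carbon at carbon path, 6.1 kcal/mol, and that on the methyl-bearing carbon at sulfur path, 5.2 kcal/mol, are about the same.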